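`C[N+:8](=N[CH2:4][O-:3])[CH3:7]`

I start with the ring. Five atoms carry the change: C7, N8, the unlabelled nitrogen next to it, C4 and O3. I read them off the reactant, `C[N+:8](=N[CH2:4][O-:3])[CH3:7]`. N8 bears the positive formal charge and holds two methyl groups. One of these is C7. N8 is doubly bonded to the neighbouring nitrogen. That nitrogen is bonded to the methylene carbon C4. C4 carries O3, which bears the negative formal charge. So the chain runs from C7 through two nitrogens and one carbon to O3, and the ring is closed only if C7 and O3 meet.

Now the product, `C/[N:8]=N/[CH2:4][O:3][CH3:7]`. The methyl carbon C7 sits on oxygen. The formal charges are gone. N8 keeps one methyl group and its double bond to the neighbouring nitrogen. I commit to the bookkeeping. C7-O3 forms. C7-N8 breaks. A methyl group moves from nitrogen to oxygen within one molecule.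

What is open? Where along the path does the transition state lie? How high is the climb? How long are the two bonds to C7 on the way up, and how long are they at the product end? Does the path have one stage or several?

I need conventions before I go further. For the energies, the level is B3LYP-D3(BJ)/def2-SVP in the gas phase and the energies are given in electronic energy, unless something else is named; a barrier is counted from the minimum at the reactant end of the path. For the bonding, the bond orders are of Wiberg's kind, in the IAO basis and the charges are IAO charges.

I take the number of stages now. The calculation finds that the path has a single stage. I note it and move on.

Now I walk the path from the reactant end. I stop on the way up and look at C7, held between N8 and O3. The calculation shows that 27% into the stretch of the path in which the bonds change, the electronic energy at B3LYP-D3(BJ)/def2-SVP in the gas phase stands at 26.6 kcal/mol above the minimum at the reactant end of the path; C7-O3 is 2.23 Å long (bond order 0.18), C7-N8 is 1.90 Å long (0.64).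

Next I look for the top. The calculation finds that the transition state comes at 51% of the stretch of the path in which the bonds change. As for its character, judged by how far the bond changes have come, the transition state is central.

How far along does each bond to C7 reach the midpoint of its change? For the bond to nitrogen, C7-N8 is half changed at 43% of the stretch of the path in which the bonds change. For the bond to oxygen, C7-O3 is half changed at 56% of that stretch.

Now the height. The calculation gives a 34.6 kcal/mol barrier in electronic energy above the minimum at the reactant end of the path at B3LYP-D3(BJ)/def2-SVP in the gas phase. A second level on the same geometry gives a 33.4 kcal/mol barrier in electronic energy above the minimum at the reactant end of the path at ωB97M-V/def2-TZVP//B3LYP-D3(BJ)/def2-SVP in the gas phase.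

One stop is left. I go to the product end of the stretch and look once again at C7, at its distance to O3 and at its distance to N8. What does the methyl carbon hold on to there, and where does the energy stand? The calculation shows that 99% into the stretch of the path in which the bonds change, the electronic energy at B3LYP-D3(BJ)/def2-SVP in the gas phase stands at -0.7 kcal/mol above the minimum at the reactant end of the path; C7-O3 is 1.54 Å long (bond order 0.91), C7-N8 is 2.34 Å long (0.04).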